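`C/[N:2]=[C:5](/O)C[C:9]#[CH:8]`

One bond has to be made in this step: N2-C8 forms, joining the imine nitrogen to the terminal carbon of the alkyne. No bond of the starting molecule is broken outright. In the labelled reactant `C/[N:2]=[C:5](/O)C[C:9]#[CH:8]`, N2 carries a methyl group and is doubly bonded to C5, which also bears the hydroxyl group; a methylene group links C5 to C9, and C9 is triply bonded to C8, the carbon that holds the alkyne hydrogen. The chain from N2 through C5, the methylene carbon and C9 to C8 counts five atoms, so the new bond closes a five-membered ring. The product `C[N+:2]1=[C:5](O)C[C-:9]=[CH:8]1` is drawn with a positive formal charge on N2 and a negative one on C9. As the ring closes, C9-C8 drops to a double bond. The link between C5 and N2 is drawn double on both sides of the arrow.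

Two things remain open once the structures have been read. How high is the barrier for a ring closure that separates formal charge in a neutral molecule? And how does the computed number differ from one level of theory to another when the geometries are left untouched?

A convention is needed at this point: energies are given in electronic energy at B3LYP-D3(BJ)/def2-SVP in the gas phase, unless something else is named, and a barrier is counted from the minimum at the reactant end of the path. The saddle point and both minima were optimised at B3LYP-D3(BJ)/def2-SVP, and every other level enters as a single point on those structures. For the ring closure, the geometry's own level yields a barrier in electronic energy above the minimum at the reactant end of the path at B3LYP-D3(BJ)/def2-SVP in the gas phase that comes to 74.2 kcal/mol. The product minimum is reached with a 31.5 kcal/mol reaction energy in electronic energy between the minima at the two ends of the path at B3LYP-D3(BJ)/def2-SVP in the gas phase.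

The nearest relative by name is the same method with its dispersion correction removed. There the calculation finds a barrier in electronic energy above the minimum at the reactant end of the path at B3LYP/def2-SVP//B3LYP-D3(BJ)/def2-SVP in the gas phase that comes to 75.1 kcal/mol. On the role of the correction itself, at B3LYP-D3(BJ)/def2-SVP, in electronic energy, the D3(BJ) dispersion term moves the barrier, counted from the minimum at the reactant end of the path, by 0.9 kcal/mol, which counts as about the same. The accompanying value for the ring closure as a whole is a 32.2 kcal/mol reaction energy in electronic energy between the minima at the two ends of the path at B3LYP/def2-SVP//B3LYP-D3(BJ)/def2-SVP in the gas phase.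

Next in the series is M06-2X/def2-TZVP. Its single points return a barrier in electronic energy above the minimum at the reactant end of the path at M06-2X/def2-TZVP//B3LYP-D3(BJ)/def2-SVP in the gas phase that comes to 75.9 kcal/mol. Set against the geometry's own level, going from B3LYP-D3(BJ)/def2-SVP to M06-2X/def2-TZVP//B3LYP-D3(BJ)/def2-SVP, in electronic energy in the gas phase, raises the barrier, counted from the minimum at the reactant end of the path, by 1.7 kcal/mol. Between the two minima stands a 34.5 kcal/mol reaction energy in electronic energy between the minima at the two ends of the path at M06-2X/def2-TZVP//B3LYP-D3(BJ)/def2-SVP in the gas phase.

What remains is ωB97M-V/def2-TZVP. For the two minima it yields a 32.2 kcal/mol reaction energy in electronic energy between the minima at the two ends of the path at ωB97M-V/def2-TZVP//B3LYP-D3(BJ)/def2-SVP in the gas phase. The saddle point comes out with a barrier in electronic energy above the minimum at the reactant end of the path at ωB97M-V/def2-TZVP//B3LYP-D3(BJ)/def2-SVP in the gas phase that comes to 72.6 kcal/mol. As for the shift, going from B3LYP-D3(BJ)/def2-SVP to ωB97M-V/def2-TZVP//B3LYP-D3(BJ)/def2-SVP, in electronic energy in the gas phase, lowers the barrier, counted from the minimum at the reactant end of the path, by 1.6 kcal/mol.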